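In `C/[CH:2]=[CH:1]/[CH2:4][O:9]/[CH:7]=[CH:8]\c1ccccn1>>C[C@@H:2]([CH:1]=[CH2:4])[C@H:8](c1ccccn1)[CH:7]=[O:9]`, the C8-C2 bond has to be made and the O9-C4 bond has to be broken. As drawn, from left to right, this step is a Claisen-type [3,3]-sigmatropic rearrangement of an allyl vinyl or allyl aryl ether, sulfide or amine.

The reactant is an open-chain ether in which O9 links two carbon chains. On one side, O9 is bonded to C4, a methylene carbon. C4 is bonded to C1, and C1 carries a double bond to C2, which bears a methyl group and one hydrogen. Across that double bond, the methyl group and C4 stand trans. On the other side, O9 is bonded to C7, a carbon with one hydrogen and a double bond to C8. C8 bears one hydrogen and a pyridine ring, attached through the ring carbon next to the ring nitrogen. Across the double bond between C7 and C8, O9 and the pyridine ring stand cis. The methyl group and the pyridine ring lie outside the reacting atoms.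

C2 and C8 are the two ends of the reacting chain, and O9 and C4 stand in its middle. At the saddle point the six reacting atoms, C2, C1, C4, O9, C7 and C8, form a ring, and that ring is a chair. C7-O9 rises to a double bond and C4-C1 rises to a double bond, while C8-C7 drops to a single bond and C1-C2 drops to a single bond.

The product is an open-chain aldehyde whose new carbon-carbon bond is C8-C2. C8 now bears the aldehyde carbon C7, the pyridine ring and one hydrogen. C2 now bears the methyl group, a vinyl group made of C1 and C4, and one hydrogen. Both atoms are stereocentres as drawn.

Barriers from the reactant at its lowest located minimum, in electronic energy, in the gas phase, on geometries optimised at B3LYP-D3(BJ)/def2-SVP. Between B3LYP/def2-SVP and B3LYP-D3(BJ)/def2-SVP this step's barrier moves by -7.2 kcal/mol: from 30.1 kcal/mol to 22.9 kcal/mol. In its class, 2,091 steps computed alike, the same change comes to -3.3 kcal/mol in the median and to between -5.2 kcal/mol and -1.6 kcal/mol in eight of ten: this step lies under the lower end of that span. A next step of this class computed alike: its barrier at B3LYP/def2-SVP plus the class's median, give or take 1.9 kcal/mol, is what to expect at B3LYP-D3(BJ)/def2-SVP: it held in eight of ten or more of these steps. For this step the sum did not come within the allowance: 26.8 kcal/mol, 3.9 kcal/mol from its barrier at B3LYP-D3(BJ)/def2-SVP.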